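`[Cl:3][C:4][Cl:7].COC(=O)OC(C)(C)[C:6]#[CH:1]>>COC(=O)OC(C)(C)[C:6]1=[CH:1][C:4]1([Cl:3])[Cl:7]`

`[Cl:3][C:4][Cl:7].CC(C)([N+](=O)[O-])[C:6]#[CH:1]>>CC(C)([N+](=O)[O-])[C:6]1=[CH:1][C:4]1([Cl:3])[Cl:7]`

The pair shown is made of two reactions of a single class: each time, from left to right as drawn, an addition of a singlet carbene to an alkyne (a cyclopropene forms).

One group separates the two structures: the methoxycarbonyloxy member carries a methoxycarbonyloxy group where the nitro member carries a nitro group. The left-hand side of each reaction holds two separate molecules. One is the carbene, whose carbon C4 bears the chlorine atoms Cl3 and Cl7. The other is a terminal alkyne, with C1 as the hydrogen-bearing end of the triple bond and C6 as its inner carbon. The right-hand side of each reaction holds one molecule, a cyclopropene, whose three-membered ring consists of C1, C6 and C4. Two bonds form, C4-C1 and C4-C6. C1-C6 is drawn triple on the left-hand side and double on the right-hand side, and no bond between the labelled atoms is gone. The changed group stands further off from these atoms: on both sides it sits on a carbon that carries two methyl groups and is bonded to C6, so one carbon lies between the group and C6. In the methoxycarbonyloxy member an oxygen atom of the group makes this attachment, in the nitro member the nitrogen atom.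

The structures of reactants and products were optimised once, at B3LYP-D3(BJ)/def2-SVP, and both levels use them; a reaction energy is, for both members, the difference between the separate, relaxed molecules of the two sides, left-hand side subtracted from right-hand side; neither the kind of energy nor the medium changes: each number is an electronic reaction energy in the gas phase; which member has the lower, that is the more negative, reaction energy is said only for differences above 1.0 kcal/mol.

The methoxycarbonyloxy member has a reaction energy of -68.0 kcal/mol at B3LYP/def2-SVP, the nitro member one of -67.9 kcal/mol, 0.1 kcal/mol from each other: no lower member is named.

At B3LYP-D3(BJ)/def2-SVP, -75.6 kcal/mol is computed as the reaction energy of the methoxycarbonyloxy member, -74.5 kcal/mol as that of the nitro member, so that the methoxycarbonyloxy member lies 1.1 kcal/mol lower.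

Run the nitro member's reaction forwards and the methoxycarbonyloxy member's backwards, on paper: the energy of that exchange is the nitro member's reaction energy less the methoxycarbonyloxy member's.

Putting B3LYP-D3(BJ)/def2-SVP in place of B3LYP/def2-SVP shifts the methoxycarbonyloxy member's reaction energy by -7.6 kcal/mol and the nitro member's by -6.6 kcal/mol; with its sign, the difference is +0.1 kcal/mol before and +1.1 kcal/mol after the change, 1.0 kcal/mol apart.

From 147 reactions of this class 249 pairs were formed and counted: a reaction energy shifts by 4.6 kcal/mol in the median, a difference by 0.3 kcal/mol (sizes only); eight in ten differences change by 0.8 kcal/mol at most; ranking is possible at B3LYP/def2-SVP for 67 pairs: at B3LYP-D3(BJ)/def2-SVP the ranking comes out the same in 54, opposite in 1, too close to call in 12; this pair is one of the pairs counted for the class.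

If a pair is a new one of this class, carry the difference at B3LYP/def2-SVP over unchanged; eight times out of ten the difference at B3LYP-D3(BJ)/def2-SVP lies within 0.8 kcal/mol of that; of the 67 ranked pairs the ranking survives in 54; for a single reaction energy the median shift is 4.6 kcal/mol: at least twice a difference's 0.3 kcal/mol; the counts compare one setting with the other and give no verdict on either level.

Carried over unchanged, this pair's difference would be off by 1.0 kcal/mol, outside the 0.8 kcal/mol allowed; the call is too close at B3LYP/def2-SVP; at B3LYP-D3(BJ)/def2-SVP the lower reaction energy belongs to the methoxycarbonyloxy member.

How often such an estimate holds was counted on some computed cases of the class; for further cases it may hold less often.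

B3LYP-D3(BJ)/def2-SVP puts the reaction energies too low: on the same geometries ωB97M-V/def2-TZVP gives -69.2 kcal/mol for the methoxycarbonyloxy member and -68.8 kcal/mol for the nitro member.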